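Start with what sits around the reacting atoms in `[H]/N=C\[CH:1]([O:3][CH2:5]C)[NH:4]C`. C1 is a saturated carbon that carries three different neighbours: the imine carbon of the side chain, the ether oxygen O3 and the amine nitrogen N4. O3 bears an ethyl group, attached through its methylene carbon C5. N4 bears a methyl group and one hydrogen. The products are `[H]/N=C\[CH:1]=[O:3]`, in which the carbon-oxygen bond at C1 is drawn double and stands next to the imine, and the secondary amine `C[CH2:5][NH:4]C`. To get from one side to the other, the ethyl group has to change its owner. C5-N4 forms, C5-O3 breaks and N4-C1 breaks. The four reacting atoms N4, C1, O3 and C5 make up a ring of four atoms at the transition state.

What would one expect from the drawing alone? The forecaster reasoned that the nitrogen lone pair would have to reach a saturated carbon that is still attached to oxygen. It argued that a cyclic arrangement this small should give poor overlap at the migrating carbon, so that the barrier should lie well above that of ordinary substitution chemistry. The forecaster thought that the imine next to C1 and the methyl group on N4 would help only slightly. On the sequence, the forecaster reasoned that the ethyl carbon would have to loosen from oxygen before nitrogen could bond to it, so that C5-O3 would change before C5-N4. With an overall energy change that it expected to be small, the forecaster pictured a transition state in the middle of the path. It expected no hidden intermediate, and all bond changes should run through one continuous stage.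

Now to the computed path, from the reactant end onward. Two conventions apply throughout: energies are given in electronic energy at B3LYP-D3(BJ)/def2-SVP in the gas phase, unless something else is named, and a barrier is counted from the minimum at the reactant end of the path, and bond orders are Wiberg bond orders in the IAO basis. The thing to look at near the start is where the ethyl carbon stands between its two heteroatoms: at 2% of the stretch of the path in which the bonds change the electronic energy at B3LYP-D3(BJ)/def2-SVP in the gas phase is 33.3 kcal/mol above the minimum at the reactant end of the path, with C5-N4 at 2.49 Å (bond order 0.04), C5-O3 at 1.76 Å (0.82), N4-C1 at 1.44 Å (1.01).

How high is the top of the path? The calculation arrives at a barrier in electronic energy above the minimum at the reactant end of the path at B3LYP-D3(BJ)/def2-SVP in the gas phase that comes to 69.8 kcal/mol. Single points on the same geometries give a barrier in electronic energy above the minimum at the reactant end of the path at ωB97M-V/def2-TZVP//B3LYP-D3(BJ)/def2-SVP in the gas phase that comes to 72.6 kcal/mol. On the height, the blind forecast of 52.0 kcal/mol for the barrier in electronic energy above the minimum at the reactant end of the path at B3LYP-D3(BJ)/def2-SVP in the gas phase came out 17.8 kcal/mol too low.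

Where along the bond changes does that top lie? The transition state comes at 29% of the stretch of the path in which the bonds change. The blind forecast that the transition state would be central does not hold: judged by how far the bond changes have come, the transition state is early.

Next comes the question of sequence among the three bonds. For the two bonds at the ethyl carbon, C5-O3 is half changed at 24% of the stretch of the path in which the bonds change, and C5-N4 is half changed at 33% of that stretch. Concerning these two, the blind forecast that C5-O3 would change before C5-N4 along the path has the numbers leaning in its favour: they put C5-O3 ahead, though not by enough on every measure for a firm call. The bond from nitrogen to the old acetal carbon is a separate matter: along the path C5-N4 changes before N4-C1, and along the path N4-C1 lags behind C5-O3.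

As to the form of the profile, the blind forecast that the path would run in one stage holds: the path runs in one stage.

What remains is the product end, where the amine is leaving the new carbonyl carbon and the distance between N4 and C1 is the one to watch: at 99% of the stretch of the path in which the bonds change the electronic energy at B3LYP-D3(BJ)/def2-SVP in the gas phase is 16.6 kcal/mol above the minimum at the reactant end of the path, with C5-N4 at 1.48 Å (bond order 0.98), C5-O3 at 3.02 Å (0.00), N4-C1 at 2.21 Å (0.22).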